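Do the two new bonds of this ring closure grow in step, or does one of them run ahead of the other at the point of highest energy?

The reaction as drawn is `CC[N:9]=[N+:7]=[N-:3].COC[C:1]#[CH:8]>>CC[n:9]1[n:7][n:3][c:1](COC)[cH:8]1`. As drawn, from left to right, this step is a 1,3-dipolar cycloaddition of an azide to an alkyne. Partner A is `CC[N:9]=[N+:7]=[N-:3]`, which bears N3, N7 and N9, and partner B is `[CH:8]#[C:1]COC`, which bears C1 and C8.

In partner A, N9 carries the ethyl group and is bonded to N7, which is bonded in turn to the unsubstituted end atom N3. In partner B, C8 is the terminal carbon and carries a hydrogen atom, while C1 carries the methoxymethyl group. Two bonds form: N9-C8 links the ethyl-bearing nitrogen to the hydrogen-bearing carbon, and N3-C1 links the bare end of the nitrogen chain to the carbon with the ether side chain. The product is a ring of five atoms, made of N9, N7, N3, C1 and C8, with the ethyl group on N9 and the methoxymethyl group on C1. The two junctions are unlike: a substituted nitrogen meets an unsubstituted carbon, and an unsubstituted nitrogen meets a substituted carbon. Does that difference show in the forming bonds? How far has each come at the saddle point, and where does that point lie along the path?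

The optimised transition state has lengths of 2.17 Å for N9-C8 and 2.22 Å for N3-C1 at the transition state. The finished ring has N9-C8 at 1.36 Å at the product end of the path and N3-C1 at 1.36 Å. By bond order is meant the Wiberg bond order in the IAO basis, by charge the IAO charge, at B3LYP-D3(BJ)/def2-SVP. In these terms the saddle point has N9-C8 with a bond order of 0.29 at the transition state and N3-C1 with a bond order of 0.28. The two forming bonds have made 21% of their change in bond order on average, and the saddle point is early. Does either bond lead? At the transition state, N9-C8 and N3-C1 are about equally far along, and the structure has a synchronicity of 0.96 at the transition state. Along the path N9-C8 and N3-C1 change together, and along the path the bonds change in one stage.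

What has happened inside the partners by then? The calculation has N9-N7 with a bond order of 1.47 at the transition state, N7-N3 with a bond order of 2.12 and C8-C1 with a bond order of 2.54. Does electron density pass from one partner to the other? The saddle point carries a net charge of 0.02 e on partner A at the transition state and a net charge of -0.02 e on partner B at the transition state.

How high is the pass? What follows is electronic energy at ωB97M-V/def2-TZVP on geometries from B3LYP-D3(BJ)/def2-SVP in the gas phase, with each barrier counted from the complex of the two partners, wherever nothing else is named. The calculation gives a barrier of 21.2 kcal/mol above the complex of the two partners, in electronic energy at ωB97M-V/def2-TZVP//B3LYP-D3(BJ)/def2-SVP in the gas phase. What does it cost to bend each partner into shape? The electronic distortion energy of partner B at B3LYP-D3(BJ)/def2-SVP in the gas phase, 7.0 kcal/mol, is smaller than that of partner A, 17.7 kcal/mol. Against that cost stands an electronic interaction energy of -12.3 kcal/mol between the two distorted partners at the transition state at B3LYP-D3(BJ)/def2-SVP in the gas phase.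

Where does the step end? The ring closure comes out with a reaction energy of -73.7 kcal/mol between the minima at the two ends of the path, in electronic energy at ωB97M-V/def2-TZVP//B3LYP-D3(BJ)/def2-SVP in the gas phase.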